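Start with the drawing, and with what sits on and next to the reacting atoms: `[H]/N=[C:4](/CC)[CH:2](C)[C-:9]=[NH2+:7]>>[H]/N=[C:4](CC)\[C:9]([NH2:7])=[CH:2]/C`. In this step a carbon-carbon bond forms, a carbon-carbon bond breaks, a carbon-carbon single bond becomes a double bond and a carbon-nitrogen double bond becomes a single bond; the steps of its class, steps that start from one molecule, taken from a public data set and computed anew, all share this pattern of bonds between the same elements. Of a structure only the changing bonds, and which of them have an atom in common, decide on membership; 9 non-hydrogen atoms is the largest member's size.

What do you see at C4? An imine carbon: it carries a double bond to a nitrogen with one hydrogen, an ethyl group and a single bond to C2. And at C2? A methyl group, one hydrogen and the single bond to C9. C9 bears no hydrogen and holds the formal negative charge. Its double bond runs to N7, which carries two hydrogens and the formal positive charge. You are looking at one molecule, neutral overall, with opposite formal charges on neighbouring atoms.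

Which bonds change? C4-C2 breaks and C4-C9 forms, so the imine carbon exchanges C2 for C9 as its neighbour. C9-N7 drops to a single bond, and C9-C2 rises to a double bond. At the saddle point, C2, C4 and C9 form a three-membered ring, and N7 lies outside it.

What is new in the product? C9 now bears C4, an amino group at N7 and the double bond to C2, and C2 bears that double bond, the methyl group and one hydrogen. Both formal charges are gone.

The two barriers are taken from the minimum at the reactant end of the path; one level serves throughout, B3LYP-D3(BJ)/def2-SVP in the gas phase, for geometries and harmonic frequencies too; in this class one molecule passes through the saddle point. The zero-point energy is the vibrational energy left at absolute zero; the saddle point's share less the starting point's is added to the electronic barrier. A correction of -1.9 kcal/mol leads from this step's barrier of 28.1 kcal/mol in electronic energy to 26.2 kcal/mol with zero-point energy. Counted over 114 of the class's steps, the correction has a median of -1.7 kcal/mol; the middle four fifths reach from -2.2 kcal/mol to -1.3 kcal/mol; the step told here lies inside that range. An estimate for a further step of the class: its electronic barrier with 1.7 kcal/mol taken off, give or take 0.5 kcal/mol; at least four counted steps in five bear that out. Here: 26.4 kcal/mol with the median correction, 26.2 kcal/mol by the calculation: 0.2 kcal/mol apart, inside the margin.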